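`CC[CH:2]=[N+:8]=[N-:1].C1CC[C:3](=[S:5])C1`

Student: How does this ring of five atoms close, and how high is the climb?

Tutor: Begin with the ring of five atoms in which the bonds change, C2, N8, N1, C3 and S5, and with the step as drawn: `CC[CH:2]=[N+:8]=[N-:1].C1CC[C:3](=[S:5])C1>>CC[C@@H:2]1[N:8]=[N:1][C:3]2(CCCC2)[S:5]1`. The step drawn here, read from left to right, is a 1,3-dipolar cycloaddition of a diazo compound to a thiocarbonyl group. Partner A is `CC[CH:2]=[N+:8]=[N-:1]`, which bears N1, C2 and N8, and partner B is `[S:5]=[C:3]1CCCC1`, which bears C3 and S5.

Now read the drawing around that ring. C2 carries an ethyl group and one hydrogen, and it is joined to N8, which is joined to the end nitrogen N1. C3 belongs to a ring of five carbons and holds S5 by a double bond. Two bonds form, C2-S5 and N1-C3. C2-N8 and S5-C3 each drop to a single bond. The drawing puts a formal plus on N8 and a formal minus on N1, and the product carries neither.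

That leaves four questions. How far has each new bond come at the saddle point? Where does that point lie on the path? Which way does charge move? What does the climb cost?

The saddle point has lengths of 2.47 Å for C2-S5 and 2.26 Å for N1-C3 at the transition state. The finished ring has a C2-S5 distance of 1.84 Å at the product end of the path and an N1-C3 distance of 1.48 Å.

To follow the bonding, note that the charges are IAO charges and the bond orders are of Wiberg's kind, in the IAO basis, at B3LYP-D3(BJ)/def2-SVP. The saddle point shows a C2-S5 bond order of 0.32 at the transition state and an N1-C3 bond order of 0.30. C2-S5 has covered 32% of the way to its product bond order, and N1-C3 has covered 29% of the way to its product bond order. C2-S5 and N1-C3 are about equally far along at the transition state, with a synchronicity of 0.96 at the transition state. The bonds already present in the partners show a C2-N8 bond order of 1.33 at the transition state, an S5-C3 bond order of 1.55 and an N8-N1 bond order of 2.25. As for the place on the path, the transition state is early, and along the path the bonds change in one stage.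

Which way does charge move? On the orbital side, the gap from the HOMO of partner A to the LUMO of partner B at B3LYP-D3(BJ)/def2-SVP, 3.9 eV, is smaller than the gap from the HOMO of partner B to the LUMO of partner A at B3LYP-D3(BJ)/def2-SVP, 4.5 eV. Partner A has C2 with a charge of -0.22 e at the reactant end of the path and C2 with a charge of -0.11 e at the transition state. Partner B has C3 with a charge of -0.03 e at the reactant end of the path and C3 with a charge of -0.08 e at the transition state.

Now the energies, and here unless something else is named, an energy here is a free energy (harmonic, 1 atm) at B3LYP-D3(BJ)/def2-TZVP on geometries from B3LYP-D3(BJ)/def2-SVP in the gas phase and a barrier is counted from the separated molecules. What does it cost to bend each partner into shape? In the calculation, the electronic distortion energy of partner B at B3LYP-D3(BJ)/def2-SVP in the gas phase, 4.9 kcal/mol, is smaller than that of partner A, 13.3 kcal/mol. Set against that stands an electronic interaction energy of -18.3 kcal/mol between the two distorted partners at the transition state at B3LYP-D3(BJ)/def2-SVP in the gas phase.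

How high is the saddle point? The calculation gives a 16.9 kcal/mol barrier in free energy (harmonic, 1 atm) above the separated molecules at B3LYP-D3(BJ)/def2-TZVP//B3LYP-D3(BJ)/def2-SVP in the gas phase.

And where does the step end? It closes with a reaction energy that comes to -12.0 kcal/mol in free energy (harmonic, 1 atm) between the separate, relaxed molecules of the two sides at B3LYP-D3(BJ)/def2-TZVP//B3LYP-D3(BJ)/def2-SVP in the gas phase. For steps of this kind the more reliable ωB97M-V/def2-TZVP puts the reaction energy about 9 kcal/mol lower than B3LYP-D3(BJ)/def2-TZVP does, which would make it about -21 kcal/mol in free energy for this step.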